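`Cl/[CH:2]=[CH:9]/[CH:4]=[CH2:3].CC(=O)/[CH:7]=[CH:1]/C(F)(F)F`

Start with the ring of six reacting atoms at the saddle point: C3, C4, C9, C2, C1 and C7. You can trace it yourself from the labelled reaction, `Cl/[CH:2]=[CH:9]/[CH:4]=[CH2:3].CC(=O)/[CH:7]=[CH:1]/C(F)(F)F>>CC(=O)[C@H:7]1[CH2:3][CH:4]=[CH:9][C@@H:2](Cl)[C@@H:1]1C(F)(F)F`. The diene `Cl/[CH:2]=[CH:9]/[CH:4]=[CH2:3]` brings four of these atoms, and it carries its chlorine on C2. The other molecule, `CC(=O)/[CH:7]=[CH:1]/C(F)(F)F`, brings C7 and C1. C7 bears the acetyl group and C1 bears the trifluoromethyl group.

Which bonds are new? C3-C7 forms, and C2-C1 forms. What happens to the double bonds as drawn? C3-C4 drops to a single bond, C9-C2 drops to a single bond, and C7-C1 drops to a single bond. C4-C9 rises to a double bond. The product `CC(=O)[C@H]1CC=C[C@@H](Cl)[C@@H]1C(F)(F)F` is a cyclohexene with chlorine, trifluoromethyl and acetyl on three neighbouring ring carbons. At the saddle point the diene is s-cis and the approach is endo.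

Now to the energies, and you need the convention before any of them: the level is B3LYP-D3(BJ)/def2-SVP in the gas phase and the energies are given in electronic energy, unless something else is named; a barrier is counted from the separated molecules. The saddle point and the minima on both sides were optimised there, and every other level you are about to meet is a single point on those structures. With the geometry's own level, the calculation finds a barrier in electronic energy above the separated molecules at B3LYP-D3(BJ)/def2-SVP in the gas phase that comes to 8.4 kcal/mol.

How high is the barrier of this same step when another level evaluates the same structures? How far does each number stand from the one you have just heard? Take the levels by basis set, one after another. To begin, you get a barrier in electronic energy above the separated molecules at ωB97X-D/def2-SVP//B3LYP-D3(BJ)/def2-SVP in the gas phase that comes to 13.4 kcal/mol. Next in line comes a barrier in electronic energy above the separated molecules at ωB97X-D/6-311+G(d,p)//B3LYP-D3(BJ)/def2-SVP in the gas phase that comes to 16.1 kcal/mol. The remaining single point yields a barrier in electronic energy above the separated molecules at ωB97X-D/def2-TZVP//B3LYP-D3(BJ)/def2-SVP in the gas phase that comes to 18.6 kcal/mol.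

What about the reaction energy? From the optimisation itself comes a -47.1 kcal/mol reaction energy in electronic energy between the separate, relaxed molecules of the two sides at B3LYP-D3(BJ)/def2-SVP in the gas phase. In the same order of levels as before, you then meet a -53.9 kcal/mol reaction energy in electronic energy between the separate, relaxed molecules of the two sides at ωB97X-D/def2-SVP//B3LYP-D3(BJ)/def2-SVP in the gas phase. After it stands a -47.8 kcal/mol reaction energy in electronic energy between the separate, relaxed molecules of the two sides at ωB97X-D/6-311+G(d,p)//B3LYP-D3(BJ)/def2-SVP in the gas phase. The list closes with a -44.3 kcal/mol reaction energy in electronic energy between the separate, relaxed molecules of the two sides at ωB97X-D/def2-TZVP//B3LYP-D3(BJ)/def2-SVP in the gas phase.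

Now set each barrier against that of the geometry's own level, again in the same order. In electronic energy in the gas phase, the change from B3LYP-D3(BJ)/def2-SVP to ωB97X-D/def2-SVP//B3LYP-D3(BJ)/def2-SVP raises the barrier, counted from the separated molecules, by 5.0 kcal/mol. In electronic energy in the gas phase, the change from B3LYP-D3(BJ)/def2-SVP to ωB97X-D/6-311+G(d,p)//B3LYP-D3(BJ)/def2-SVP raises the barrier, counted from the separated molecules, by 7.7 kcal/mol. In electronic energy in the gas phase, the change from B3LYP-D3(BJ)/def2-SVP to ωB97X-D/def2-TZVP//B3LYP-D3(BJ)/def2-SVP raises the barrier, counted from the separated molecules, by 10.2 kcal/mol.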